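Start with the groups in `CC(N)/[C:1](C)=[CH:4]/[N:2]=[CH:7]\C>>C[C@H](N)[C@:1]1(C)/[N+:2](=[CH:7]/C)[CH-:4]1`. C1 carries a methyl group and a side-chain carbon, which in turn bears an amino group and a methyl group. C4 carries one hydrogen and stands between C1 and N2. N2 is joined by a double bond to C7, which carries a methyl group and one hydrogen. The amino group stands one carbon away from C1 and is in none of the bonds that change.

Now the right-hand side. A new bond C1-N2 forms, and C1-C4 drops to a single bond. C1, C4 and N2 close a three-membered ring, drawn with a positive charge on N2 and a negative charge on C4.

A chemist planning a route has two questions here. How high is the barrier to this ring, and how much does that figure depend on the method behind it?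

The saddle point and the minima on both sides were optimised at B3LYP-D3(BJ)/def2-SVP, and every other level here is a single point on those structures. The level is B3LYP-D3(BJ)/def2-SVP in the gas phase and the energies are given in electronic energy, unless something else is named; a barrier is counted from the minimum at the reactant end of the path. For the ring closure, the calculation gives a 62.6 kcal/mol barrier in electronic energy above the minimum at the reactant end of the path at B3LYP-D3(BJ)/def2-SVP in the gas phase. The ring product comes with a 53.0 kcal/mol reaction energy in electronic energy between the minima at the two ends of the path at B3LYP-D3(BJ)/def2-SVP in the gas phase.

What happens when only the dispersion term is left out and the basis set stays? Here the step has a 63.3 kcal/mol barrier in electronic energy above the minimum at the reactant end of the path at B3LYP/def2-SVP//B3LYP-D3(BJ)/def2-SVP in the gas phase. For the ring product, the figure is a 54.0 kcal/mol reaction energy in electronic energy between the minima at the two ends of the path at B3LYP/def2-SVP//B3LYP-D3(BJ)/def2-SVP in the gas phase. At B3LYP-D3(BJ)/def2-SVP, in electronic energy, the D3(BJ) dispersion term moves the barrier, counted from the minimum at the reactant end of the path, by 0.8 kcal/mol, which counts as about the same.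

The last level changes both the functional and the basis set. What does ωB97M-V/def2-TZVP make of the same step? Its single point gives a 64.8 kcal/mol barrier in electronic energy above the minimum at the reactant end of the path at ωB97M-V/def2-TZVP//B3LYP-D3(BJ)/def2-SVP in the gas phase. The ring product then has a 55.0 kcal/mol reaction energy in electronic energy between the minima at the two ends of the path at ωB97M-V/def2-TZVP//B3LYP-D3(BJ)/def2-SVP in the gas phase. In electronic energy in the gas phase, the change from B3LYP-D3(BJ)/def2-SVP to ωB97M-V/def2-TZVP//B3LYP-D3(BJ)/def2-SVP raises the barrier, counted from the minimum at the reactant end of the path, by 2.2 kcal/mol.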